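How does `O=[C:8]=[CH:2]F` add to `C[Si](C)(C)CC[CH:4]=[O:5]` to give `C[Si](C)(C)CC[C@H]1OC(=O)[C@H]1F`, and how high is the climb on the way?

Let us take it slowly and begin with what the drawing shows. In the ketene, C2 carries a fluorine and a hydrogen and is double-bonded to C8. C8 sits between C2 and an oxygen of its own, and that oxygen stays on it as the carbonyl oxygen of the product. In the aldehyde, C4 carries a hydrogen and a chain of two methylene groups that ends in a trimethylsilyl group, and O5 is double-bonded to C4. The product holds a four-membered ring with a carbonyl group and a fluorine on it. Two bonds form, C2-C4 and C8-O5. C2-C8 drops to a single bond, and C4-O5 drops to a single bond as well.

Now for what one might reason from these structures alone. The forecaster argued that C8 would be electrophilic and that C2 would be nucleophilic. It reasoned that O5 would act as the nucleophile and C4 as the electrophile. The forecaster pictured O5 pushing into C8, with C2 then bonding to C4 to close the ring. It reasoned that the fluorine on C2 would encourage this order of events. The forecaster expected a single barrier with the ring closing only beyond it, so that the path would run in two stages. The forecaster judged that the transition state would be central. The forecaster reasoned that both partners would have to distort and pay for separating charge, and that both costs would go into the barrier.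

With that in mind, we can turn to the calculation. The level is B3LYP-D3(BJ)/def2-SVP in the gas phase and the energies are given in electronic energy, unless something else is named; a barrier is counted from the complex of the two partners. By bond order is meant the Wiberg bond order in the IAO basis.

Follow the path from the reactant end toward the product. Where does the transition state lie? The transition state comes at 24% of the stretch of the path in which the bonds change. The things to look at in the molecule there are the two distances between the partners. 25% into the stretch of the path in which the bonds change, the electronic energy at B3LYP-D3(BJ)/def2-SVP in the gas phase stands at 16.7 kcal/mol above the complex of the two partners; C2-C4 is 2.40 Å long (bond order 0.24), C8-O5 is 1.79 Å long (0.42). The blind forecast that the transition state would be central does not hold: judged by how far the bond changes have come, the transition state is early.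

How high is that pass? The calculation arrives at a barrier in electronic energy above the complex of the two partners at B3LYP-D3(BJ)/def2-SVP in the gas phase that comes to 16.7 kcal/mol. Right beside it stands a barrier in electronic energy above the complex of the two partners at ωB97M-V/def2-TZVP//B3LYP-D3(BJ)/def2-SVP in the gas phase that comes to 18.3 kcal/mol. The blind forecast of 30.0 kcal/mol for the barrier in electronic energy above the complex of the two partners at B3LYP-D3(BJ)/def2-SVP in the gas phase came out 13.3 kcal/mol too high.

Do the two new bonds change together or one after the other? Take each bond in turn along the stretch. C8-O5 is half changed at 30% of the stretch of the path in which the bonds change, and C2-C4 is half changed at 38% of that stretch. On the sequence, the blind forecast that C8-O5 would change before C2-C4 along the path has the numbers leaning its way: they put C8-O5 ahead, though not by enough on every measure for a firm call. As for the shape of the path, the forecast that the path would run in two stages does not hold: along the path the bonds change in one stage.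

Now go on to the product end of the stretch and read the same two distances once more. 98% into the stretch of the path in which the bonds change, the electronic energy at B3LYP-D3(BJ)/def2-SVP in the gas phase stands at 24.5 kcal/mol below the complex of the two partners; C2-C4 is 1.60 Å long (bond order 0.92), C8-O5 is 1.38 Å long (0.99).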